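In the diene `COc1ccc([C:6]([CH:3]=[CH2:2])=[CH2:1])cc1` the methoxyphenyl group stands on C6, the carbon next to the methylene end C1, and C3, which bears a hydrogen, stands next to the other methylene end, C2. In the alkyne `N#C[C:5]#[CH:8]` the cyano group stands on C5 and a hydrogen on C8, the two ends of the triple bond. The product is `COc1ccc([C:6]2=[CH:3][CH2:2][CH:8]=[C:5](C#N)[CH2:1]2)cc1`, with a ring of six carbon atoms as drawn. Two bonds must form, C2-C8 and C1-C5, so the methylene end next to C6 ends up on the carbon with the cyano group. In the same step C3-C6 rises to a double bond, and C2-C3 and C6-C1 each drop to a single bond. The triple bond between C5 and C8 becomes a double bond. The step drawn here, read from left to right, is a Diels-Alder reaction with an alkyne as the dienophile.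

At the saddle point the reacting atoms form a ring of six atoms. That saddle point and the minima on both sides were optimised at B3LYP-D3(BJ)/def2-SVP, and every other level in this account is a single point on those geometries. Two other levels stand beside the geometry's own: one removes the dispersion term and keeps the basis set, and the other changes both functional and basis set. How far does the barrier differ from level to level, and what does the dispersion term contribute? The level is B3LYP-D3(BJ)/def2-SVP in the gas phase, the energies are given in electronic energy and a barrier is counted from the separated molecules, unless something else is named. At B3LYP-D3(BJ)/def2-SVP, in electronic energy, the D3(BJ) dispersion term lowers the barrier, counted from the separated molecules, by 7.4 kcal/mol. From B3LYP-D3(BJ)/def2-SVP to M06-2X/def2-TZVP//B3LYP-D3(BJ)/def2-SVP the barrier, counted from the separated molecules, rises by 5.7 kcal/mol; both barriers are in electronic energy in the gas phase. How high, then, is the barrier at each of the three levels? Level after level on the same structures (the saddle point and the minima on both sides, from B3LYP-D3(BJ)/def2-SVP), the barrier in electronic energy above the separated molecules in the gas phase reads 11.4 kcal/mol at B3LYP-D3(BJ)/def2-SVP, 18.8 kcal/mol at B3LYP/def2-SVP and 17.1 kcal/mol at M06-2X/def2-TZVP.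

The energy of the whole step, from the two reactants to the ring, is open in the same way. The closure of the ring carries a reaction energy that comes to -70.4 kcal/mol between the separate, relaxed molecules of the two sides, in electronic energy at B3LYP-D3(BJ)/def2-SVP in the gas phase. Beside it stands a reaction energy that comes to -64.7 kcal/mol between the separate, relaxed molecules of the two sides, in electronic energy at B3LYP/def2-SVP//B3LYP-D3(BJ)/def2-SVP in the gas phase. The third value in the series is a reaction energy that comes to -67.0 kcal/mol between the separate, relaxed molecules of the two sides, in electronic energy at M06-2X/def2-TZVP//B3LYP-D3(BJ)/def2-SVP in the gas phase.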